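Which groups sit on the reacting atoms of `[BH3-:4][NH3+:5].C1CC([N:9]=[CH2:6])C1>>[BH2:4][NH2:5].C1CC([NH:9][CH3:6])C1`?

As drawn, from left to right, this step is a transfer of two hydrogens from an amine borane to an imine.

In the amine borane, B4 bears three hydrogens, H4 among them, and a formal minus charge. N5, bonded to B4, bears three hydrogens, H5 among them, and a formal plus charge. In the imine, C6 is a methylene end, double-bonded to N9, and N9 bears a cyclobutyl group, a four-membered carbon ring.

Which bonds change? H5-N5 breaks and H5-N9 forms; B4-H4 breaks and H4-C6 forms.

What is new in the products? C6-N9 drops to a single bond. N9 now bears the former H5, and C6 is a methyl group that includes H4. B4 and N5 now bear two hydrogens each and no formal charge.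

On geometries from B3LYP-D3(BJ)/def2-SVP throughout: electronic energies in the gas phase, with barriers from the separated molecules. This step's barrier reads 10.6 kcal/mol at M06-2X/def2-TZVP and 12.6 kcal/mol at ωB97M-V/def2-TZVP, a move by +2.0 kcal/mol. In its class, 73 steps computed alike, the same change comes to +1.6 kcal/mol in the median and to between +1.0 kcal/mol and +2.2 kcal/mol in eight of ten: this step lies inside that span. Take the barrier at M06-2X/def2-TZVP of a next step computed alike and add the median of its class; the barrier at ωB97M-V/def2-TZVP should lie within 0.6 kcal/mol of that: eight of ten or more of the counted steps lay inside. For this step the sum of 10.6 kcal/mol and the median is 12.2 kcal/mol; the barrier at ωB97M-V/def2-TZVP is 12.6 kcal/mol, 0.4 kcal/mol away, within the allowance; without the median the distance is 2.0 kcal/mol. This step is not among the 73 steps counted.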